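`N#CC[C:8]1=[CH:6][CH2:4][S:3](=O)(=O)[C@@H:7]1c1ccccc1`

Notes to self on this sulfone. C7 carries a phenyl group and is bonded to S3, while C4, on the other side of S3, is a plain methylene. C8 sits next to C7, carries the cyanomethyl group and is double bonded to C6. The reactant is a five-membered sulfone ring.

The step as drawn: `N#CC[C:8]1=[CH:6][CH2:4][S:3](=O)(=O)[C@@H:7]1c1ccccc1>>N#CC/[C:8]([CH:6]=[CH2:4])=[CH:7]/c1ccccc1.O=[S:3]=O`.

As drawn, from left to right, this step is a cheletropic loss of sulfur dioxide from a 3-sulfolene to a diene.

Reading the drawing, C4-S3 and C7-S3 break, and S3 leaves with its two oxygens. C6-C8 drops to a single bond. C4-C6 rises to a double bond, and C8-C7 rises to a double bond.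

From the structures one would expect the two carbon-sulfur bonds to stretch unequally. The forecaster reasoned that C7-S3 should stretch further than C4-S3 because radical or allylic character at C7 would spread into the phenyl ring. That inequality should lower the barrier somewhat against the parent ring. The forecaster judged that trading two carbon-sulfur single bonds for one extra carbon-carbon pi bond should cost energy. It expected phenyl conjugation in the diene to trim that cost but not to reverse it.

Now for energies. Barriers are counted from the reactant at its lowest located minimum; unless something else is named they are given in electronic energy, in the gas phase, at ωB97M-V/def2-TZVP//B3LYP-D3(BJ)/def2-SVP.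

The calculation finds a barrier of 35.9 kcal/mol in electronic energy above the reactant at its lowest located minimum at ωB97M-V/def2-TZVP//B3LYP-D3(BJ)/def2-SVP in the gas phase.

The blind forecast of 33.0 kcal/mol for the barrier in electronic energy above the reactant at its lowest located minimum at ωB97M-V/def2-TZVP//B3LYP-D3(BJ)/def2-SVP in the gas phase came out 2.9 kcal/mol too low.

Next, the kinds of energy, one at a time. With the zero-point term included, the saddle point stands at a barrier of 33.7 kcal/mol in electronic energy with zero-point energy above the reactant at its lowest located minimum at ωB97M-V/def2-TZVP//B3LYP-D3(BJ)/def2-SVP in the gas phase. Enthalpy gives a barrier of 34.1 kcal/mol in enthalpy above the reactant at its lowest located minimum at ωB97M-V/def2-TZVP//B3LYP-D3(BJ)/def2-SVP in the gas phase. The harmonic treatment gives a barrier of 32.7 kcal/mol in free energy (harmonic, 1 atm) above the reactant at its lowest located minimum at ωB97M-V/def2-TZVP//B3LYP-D3(BJ)/def2-SVP in the gas phase. For the correction on its own, going from electronic energy to free energy (harmonic, 1 atm) at B3LYP-D3(BJ)/def2-SVP in the gas phase lowers the barrier, counted from the reactant at its lowest located minimum, by 3.2 kcal/mol. Treating the low modes after Grimme gives a barrier of 33.1 kcal/mol in free energy (low modes after Grimme, 1 atm) above the reactant at its lowest located minimum at ωB97M-V/def2-TZVP//B3LYP-D3(BJ)/def2-SVP in the gas phase.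

The standard state for dissolved species is a fixed concentration of solute per litre, in place of a fixed pressure. On that scale the harmonic treatment gives a barrier of 32.7 kcal/mol in free energy (harmonic, 1 M) above the reactant at its lowest located minimum at ωB97M-V/def2-TZVP//B3LYP-D3(BJ)/def2-SVP in the gas phase. The low-mode treatment on the same scale gives a barrier of 33.1 kcal/mol in free energy (low modes after Grimme, 1 M) above the reactant at its lowest located minimum at ωB97M-V/def2-TZVP//B3LYP-D3(BJ)/def2-SVP in the gas phase.

Where does the count start? The minimum at the reactant end of the path is a starting point of its own. Counted from there, the same saddle point stands at a barrier of 33.5 kcal/mol in electronic energy above the minimum at the reactant end of the path at ωB97M-V/def2-TZVP//B3LYP-D3(BJ)/def2-SVP in the gas phase.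

Last, where the step leads. The step has a reaction energy in electronic energy between the separate, relaxed molecules of the two sides at ωB97M-V/def2-TZVP//B3LYP-D3(BJ)/def2-SVP in the gas phase that comes to 17.7 kcal/mol.

The blind forecast of 14.0 kcal/mol for the reaction energy in electronic energy between the separate, relaxed molecules of the two sides at ωB97M-V/def2-TZVP//B3LYP-D3(BJ)/def2-SVP in the gas phase came out 3.7 kcal/mol too low.

The path has a reaction energy in electronic energy between the minima at the two ends of the path at ωB97M-V/def2-TZVP//B3LYP-D3(BJ)/def2-SVP in the gas phase that comes to 12.0 kcal/mol. The path also has a reaction energy in electronic energy between the minima at the two ends of the path at B3LYP-D3(BJ)/def2-SVP in the gas phase that comes to -0.5 kcal/mol.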